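`C/[N:4]=[CH:5]/[C:3](C1CCC1)=[N+:8]=[N-:6]`

Look at the bonds that have to change, N4-N6, C5-C3, N4-C5, C3-N8 and N8-N6, in this reaction: `C/[N:4]=[CH:5]/[C:3](C1CCC1)=[N+:8]=[N-:6]>>C[n:4]1[cH:5][c:3](C2CCC2)[n:8][n:6]1`. The step drawn here, read from left to right, is a ring closure of an alpha-diazoimine to a 1,2,3-triazole.

Now take the left-hand structure atom by atom, as you would at the board. N4 carries a methyl group and is joined by a double bond to C5. C5 carries one hydrogen and a single bond to C3. C3 is the diazo carbon: it bears the cyclobutyl group and a double bond to N8, and N8 in turn has a double bond to N6. Where do the formal charges sit? N8 has the plus, N6 has the minus. So the imine nitrogen N4 and the end nitrogen N6 are the two ends of a chain of five atoms: N4, C5, C3, N8, N6.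

What has to be made? One bond forms: N4-N6, and it closes that chain into a ring. What has to be broken? Nothing on the list breaks outright, so every pair of atoms joined on the left stays joined on the right. Four further bonds change their order. Write the product with alternating single and double bonds, and you can read three of them straight off: N4-C5 and C3-N8 each drop to a single bond, and C5-C3 rises to a double bond. N8-N6 is drawn double on both sides of that drawing, and its change lies in the computed bond order.

What comes out on the right? A neutral triazole. Count its ring: five atoms, three of them nitrogen. N4 now has three neighbours, the methyl carbon, C5 and N6. N6 and N8 carry no formal charge and no substituent.

And what does this step carry at its reacting atoms? A methyl group on N4, a hydrogen on C5, and the cyclobutyl group on C3, a four-membered carbon ring attached through one of its carbons. The bonds of that ring stand off the list, and they are the same on both sides. Where along the path from the diazoimine to the triazole does the saddle point lie?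

A bond's progress is the share made of its change in Wiberg bond order from end to end of the path; the energies, electronic, in the gas phase, at B3LYP-D3(BJ)/def2-SVP, count from the minimum at the reactant end of the path. 7.4 kcal/mol up to the saddle point, -24.7 kcal/mol from end to end of the path. At the saddle point N4-N6 measures 2.29 Å (bond order 0.31). 20%: so far the forming bond has come at the saddle point; over 54 steps of the class, computed alike, the median is 20%, and the middle eight tenths run from 16% to 23%: this step lies inside that span. These steps split at their median reaction energy, -22.4 kcal/mol: the more downhill half has its saddle points at a median of 19%, the other half at 21%: in this class the bonds have come less far at the saddle points of the more downhill steps; this step is of the more downhill half. Beside two other classes computed alike, from the most downhill on, each with its median reaction energy and the median of how far the bonds have come at its saddle points: a 1,3-dipolar cycloaddition of a nitrile imine to an alkyne, 149 steps: -107.9 kcal/mol, 15%; this step's class, 54 steps: -22.4 kcal/mol, 20%; a 1,3-dipolar cycloaddition of nitrous oxide to an alkene, 71 steps: +0.9 kcal/mol, 42%. Eight of ten or more of the steps of this step's class keep within 4 points of its median; allow for as much on a next step of the class; less far the more downhill that next step is. At the more reliable ωB97M-V/def2-TZVP the median reaction energy for the 1,3-dipolar cycloaddition of nitrous oxide to an alkene would be about -5 kcal/mol in place of +0.9 kcal/mol, so over half of the steps counted for it are downhill, not uphill.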